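`C[Se@:3](=[O:2])[C:9](C)(CC(F)F)[CH3:8]`

Let us start with what is on the board. Selenium, Se3, carries a methyl group, the oxygen O2 and the quaternary carbon C9. That carbon bears two methyl groups and a methylene that leads to a carbon with two fluorines. One of the methyl groups is C8, and H8 is one of its hydrogens, so O2 and H8 sit on the two ends of the chain that runs from selenium through C9 to C8. Here is the whole change:

`C[Se@:3](=[O:2])[C:9](C)(CC(F)F)[CH3:8]>>C[Se:3][OH:2].C[C:9](CC(F)F)=[CH2:8]`

The step drawn here, read from left to right, is a selenoxide syn elimination.

Reading the two sides, we see that the bond H8-O2 forms, H8-C8 breaks and C9-Se3 breaks. Se3-O2 drops to a single bond, C8-C9 rises to a double bond, and the alkene leaves with the chain and its fluorines. The selenium fragment leaves with its methyl group, O2 and now H8.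

We have one saddle point and the minima on both sides, all optimised at B3LYP-D3(BJ)/def2-SVP; every other level on our list is a single point on those geometries. How high is the saddle point at the geometry's own level? What does each other level give for the same structures, and what becomes of the reaction energy?

Here the level is B3LYP-D3(BJ)/def2-SVP in the gas phase, energies are told in electronic energy and a barrier is measured from the reactant at its lowest located minimum, save where something else is named. The calculation gives a 17.2 kcal/mol barrier in electronic energy above the reactant at its lowest located minimum at B3LYP-D3(BJ)/def2-SVP in the gas phase. Between the two sides we write a reaction energy of 2.4 kcal/mol in electronic energy between the separate, relaxed molecules of the two sides at B3LYP-D3(BJ)/def2-SVP in the gas phase.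

Now the single points, one basis set after another under the same name of method. We begin with a 24.1 kcal/mol barrier in electronic energy above the reactant at its lowest located minimum at M06-2X/6-31G(d)//B3LYP-D3(BJ)/def2-SVP in the gas phase. Beside it stands a reaction energy of 2.3 kcal/mol in electronic energy between the separate, relaxed molecules of the two sides at M06-2X/6-31G(d)//B3LYP-D3(BJ)/def2-SVP in the gas phase. Going from B3LYP-D3(BJ)/def2-SVP to M06-2X/6-31G(d)//B3LYP-D3(BJ)/def2-SVP, in electronic energy in the gas phase, raises the barrier, counted from the reactant at its lowest located minimum, by 6.9 kcal/mol.

The next basis set brings a 24.2 kcal/mol barrier in electronic energy above the reactant at its lowest located minimum at M06-2X/def2-TZVP//B3LYP-D3(BJ)/def2-SVP in the gas phase. For the two sides we note a reaction energy of 0.5 kcal/mol in electronic energy between the separate, relaxed molecules of the two sides at M06-2X/def2-TZVP//B3LYP-D3(BJ)/def2-SVP in the gas phase. Going from B3LYP-D3(BJ)/def2-SVP to M06-2X/def2-TZVP//B3LYP-D3(BJ)/def2-SVP, in electronic energy in the gas phase, raises the barrier, counted from the reactant at its lowest located minimum, by 7.0 kcal/mol.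

One more functional remains on our list, and with it we write an 18.9 kcal/mol barrier in electronic energy above the reactant at its lowest located minimum at PBE0-D3(BJ)/def2-SVP//B3LYP-D3(BJ)/def2-SVP in the gas phase. The two sides come to a reaction energy of 5.8 kcal/mol in electronic energy between the separate, relaxed molecules of the two sides at PBE0-D3(BJ)/def2-SVP//B3LYP-D3(BJ)/def2-SVP in the gas phase. Going from B3LYP-D3(BJ)/def2-SVP to PBE0-D3(BJ)/def2-SVP//B3LYP-D3(BJ)/def2-SVP, in electronic energy in the gas phase, raises the barrier, counted from the reactant at its lowest located minimum, by 1.7 kcal/mol.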